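`CO[C:1]1=[CH:6][C:9](=O)[C@H:8]1c1ccco1`

Three substituents can be read off the reactant. A methoxy group sits on C1, which is doubly bonded to C6, and C6 carries one hydrogen. A carbonyl oxygen sits on C9, the neighbour of C6. A furan ring sits on C8, attached through the furan carbon next to the furan oxygen; C8 also carries one hydrogen and is a stereocentre. C8 closes the circuit through its bonds to both C9 and C1. The carbocycle of the reactant has four members. The reaction as drawn is `CO[C:1]1=[CH:6][C:9](=O)[C@H:8]1c1ccco1>>CO/[C:1]([CH:6]=[C:9]=O)=[CH:8]\c1ccco1`.

The step drawn here, read from left to right, is an electrocyclic ring opening of a cyclobutenone to a vinylketene.

Reading the two sides against each other gives the bond changes. C9-C8 breaks, and the ring is lost. C9-C6 rises to a double bond, so that C9 carries double bonds to both C6 and its oxygen. C1-C8 rises to a double bond, which joins the carbon bearing the methoxy group to the carbon bearing the furan ring. C6-C1 drops to a single bond. All four bonds that change belong to the ring of the reactant: one breaks and three change their order. The methoxy group stays on C1 and the furan ring stays on C8. C8 keeps its hydrogen; in the product it is a doubly bonded carbon and no stereocentre.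

The structures leave the energetics open. How high is the barrier between the two ends? Where on the path does the transition state lie, and how far has C9-C8 changed by then? In how many stages do the bonds change? How does the energy of the product end compare with that of the reactant end?

In what follows, the level is B3LYP-D3(BJ)/def2-SVP in the gas phase and the energies are given in electronic energy, unless something else is named; a barrier is counted from the minimum at the reactant end of the path. Further, by bond order is meant the Wiberg bond order in the IAO basis.

The bond to look at along the path is C9-C8, the link between the carbonyl carbon and the carbon that holds the furan ring. 23% into the stretch of the path in which the bonds change, the electronic energy at B3LYP-D3(BJ)/def2-SVP in the gas phase stands at 10.3 kcal/mol above the minimum at the reactant end of the path; C9-C8 is 1.78 Å long (bond order 0.74).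

The top of the profile is the next thing to look at. The calculation finds a 17.5 kcal/mol barrier in electronic energy above the minimum at the reactant end of the path at B3LYP-D3(BJ)/def2-SVP in the gas phase. Beside it stands a 22.7 kcal/mol barrier in electronic energy above the minimum at the reactant end of the path at ωB97M-V/def2-TZVP//B3LYP-D3(BJ)/def2-SVP in the gas phase. The transition state lies at 57% of the stretch of the path in which the bonds change, and judged by how far the bond changes have come, the transition state is central. For the one bond that breaks, C9-C8 is half changed at 52% of the stretch of the path in which the bonds change. Regarding the stages, along the path the bonds change in one stage.

The descent side of the profile comes next, and the bond to read there is again C9-C8. 97% into the stretch of the path in which the bonds change, the electronic energy at B3LYP-D3(BJ)/def2-SVP in the gas phase stands at 9.2 kcal/mol above the minimum at the reactant end of the path; C9-C8 is 2.56 Å long (bond order 0.08). At 97% of that stretch the path is not yet at its end: the energy there lies 9.6 kcal/mol above the minimum at the product end of the path. The step comes with a -0.4 kcal/mol reaction energy in electronic energy between the minima at the two ends of the path at B3LYP-D3(BJ)/def2-SVP in the gas phase. On the same geometries the more reliable ωB97M-V/def2-TZVP gives this step a reaction energy of +3.5 kcal/mol. In electronic energy the path therefore ends above its start, not below.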